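Let us put the molecule on the board and read what sits where: `[H]/N=[CH:6]\[O:8][C:9](=O)[OH:2]`. C6 is an imine carbon. It carries one hydrogen, a double bond to a nitrogen that has a hydrogen of its own, and a single bond to O8. O8 is the bridge to C9. C9 in turn has a carbonyl oxygen and the hydroxyl oxygen O2. On the product side we draw `O=[C:9]=[O:8]` and `[H]/N=[CH:6]\[OH:2]`. Reading across, C6-O2 forms, C6-O8 breaks and C9-O2 breaks, while C9-O8 rises to a double bond. The atoms C6, O8, C9 and O2 make up a ring of four atoms at the transition state, and the hydroxyl group moves over with its hydrogen still on O2.

What would one expect from the drawing alone? The forecaster reasoned that a four-membered arrangement with no proton relay at hand should push the barrier up. It reasoned that O2 should be a weak nucleophile, being a hydroxyl oxygen on a carbonyl carbon, and that this should add to the cost. Against that, the forecaster thought the release of carbon dioxide would pull the step along, and its value for the barrier was expected to balance these influences. On the sequence, the forecaster pictured O2 attaching to C6 before C9-O2 lets go. The forecaster expected a single saddle point lying midway along the path. It thought the slide to the products would be continuous, with no intermediate on the way.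

Now we walk the path, and we need our conventions: barriers are counted from the minimum at the reactant end of the path; unless something else is named they are given in electronic energy, in the gas phase, at B3LYP-D3(BJ)/def2-SVP. We also want a measure for each bond: bond orders are Wiberg bond orders in the IAO basis.

The place to look at is the four-atom ring at the top of the climb. There, 50% into the stretch of the path in which the bonds change, the electronic energy at B3LYP-D3(BJ)/def2-SVP in the gas phase stands at 50.3 kcal/mol above the minimum at the reactant end of the path; C6-O2 is 1.80 Å long (bond order 0.43), C6-O8 is 1.97 Å long (0.30), C9-O2 is 1.56 Å long (0.66). The top itself gives us a barrier in electronic energy above the minimum at the reactant end of the path at B3LYP-D3(BJ)/def2-SVP in the gas phase that comes to 50.3 kcal/mol. On the same geometry, the second method returns a barrier in electronic energy above the minimum at the reactant end of the path at ωB97M-V/def2-TZVP//B3LYP-D3(BJ)/def2-SVP in the gas phase that comes to 51.1 kcal/mol. On the height, then, the blind forecast of 42.0 kcal/mol for the barrier in electronic energy above the minimum at the reactant end of the path at B3LYP-D3(BJ)/def2-SVP in the gas phase lies 8.3 kcal/mol under the calculated value.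

Where does the saddle point lie? The blind forecast that the transition state would be central holds: judged by how far the bond changes have come, the transition state is central.

Next we ask about the two bonds at C6, the one arriving and the one leaving. In the calculation, along the path C6-O2 lags behind C6-O8. For the pair of bonds at O2, the blind forecast that C6-O2 would change before C9-O2 along the path stays open: the calculation does not settle it.

What remains is the product end, where we look at how carbon dioxide stands relative to the new hydroxy imine. Here, 97% into the stretch of the path in which the bonds change, the electronic energy at B3LYP-D3(BJ)/def2-SVP in the gas phase stands at 9.2 kcal/mol above the minimum at the reactant end of the path; C6-O2 is 1.40 Å long (bond order 0.96), C6-O8 is 2.33 Å long (0.02), C9-O2 is 2.11 Å long (0.10).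

And as to the form of the whole path, the blind forecast that the path would run in one stage holds: along the path the bonds change in one stage.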